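`O=[C:9]=[C:2](F)F.CC(=O)N(C)[C:1]#[C:3]C(F)(F)F`

C2-C1 and C9-C3 are the two bonds you have to make in `O=[C:9]=[C:2](F)F.CC(=O)N(C)[C:1]#[C:3]C(F)(F)F>>CC(=O)N(C)[C:1]1=[C:3](C(F)(F)F)[C:9](=O)[C:2]1(F)F`. C2-C9 drops to a single bond, and the triple bond C3-C1 ends up as the double bond of the product. The product has a four-membered ring. The step drawn here, read from left to right, is a [2+2] cycloaddition of a ketene with an alkyne to a cyclobutenone. Partner A is `O=[C:9]=[C:2](F)F`, which bears C2 and C9, and partner B is `CC(=O)N(C)[C:1]#[C:3]C(F)(F)F`, which bears C1 and C3.

What sits on the reacting atoms? C2 carries two fluorines, and C9 carries the oxygen. On the other side, C1 carries the amide nitrogen with its methyl and acetyl groups, and C3 carries the trifluoromethyl group. So here is what you have to ask. Do the two new bonds form at one pace, or does one run ahead? Which partner gives electrons? How high is the climb, and where does the step end?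

Now walk up to the transition state and measure the two new contacts. The saddle point shows 3.06 Å for C2-C1 and 2.20 Å for C9-C3 at the transition state. By bond order is meant the Wiberg bond order in the IAO basis, by charge the IAO charge, at B3LYP-D3(BJ)/def2-SVP. Which of the two new bonds has come further? At the transition state, C9-C3 is further along than C2-C1. The calculation has a bond order of 0.22 for C9-C3 at the transition state and a bond order of 0.02 for C2-C1. And the bonds that have to lose order, C2-C9 and C3-C1, where do they stand? You find a bond order of 1.58 for C2-C9 and a bond order of 2.40 for C3-C1. How far along the path are you, then? The two forming bonds have made 11% of their change in bond order on average, and the saddle point is early.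

Which partner gives electrons? Start with the orbitals, and compare the two possible pairings of a HOMO on one partner with a LUMO on the other. The gap from the HOMO of partner B to the LUMO of partner A at B3LYP-D3(BJ)/def2-SVP, 4.4 eV, is smaller than the gap from the HOMO of partner A to the LUMO of partner B at B3LYP-D3(BJ)/def2-SVP, 5.9 eV. Has charge actually moved that way? Partner B has given up 0.19 e of charge at the transition state, and partner A has taken up 0.19 e of charge at the transition state.

Now for energies. The setting, unless another is named: electronic energy, B3LYP-D3(BJ)/def2-TZVP//B3LYP-D3(BJ)/def2-SVP, the gas phase, with a barrier measured from the separated molecules. What does it cost to bend each partner into shape? The electronic distortion energy of partner A at B3LYP-D3(BJ)/def2-SVP in the gas phase, 7.7 kcal/mol, is larger than that of partner B, 2.8 kcal/mol. Against that cost stands an electronic interaction energy of -13.4 kcal/mol between the two distorted partners at the transition state at B3LYP-D3(BJ)/def2-SVP in the gas phase.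

How high is the climb, then? The calculation gives a 0.6 kcal/mol barrier at B3LYP-D3(BJ)/def2-TZVP//B3LYP-D3(BJ)/def2-SVP in the gas phase, in electronic energy, above the separated molecules. Beside it stands a 4.5 kcal/mol barrier at B3LYP-D3(BJ)/def2-TZVP//B3LYP-D3(BJ)/def2-SVP in the gas phase, in electronic energy, above the complex of the two partners. And where does the step end? It ends with a reaction energy of -70.5 kcal/mol at B3LYP-D3(BJ)/def2-TZVP//B3LYP-D3(BJ)/def2-SVP in the gas phase, in electronic energy, between the separate, relaxed molecules of the two sides. For steps of this kind the more reliable ωB97M-V/def2-TZVP puts the reaction energy about 5 kcal/mol lower than B3LYP-D3(BJ)/def2-TZVP does, which would make it about -76 kcal/mol for this step.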